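Notes to self on this step. Start with `CS/[CH:7]=[CH:3]/[CH:8]=[CH2:5]`: the methylthio group sits on C7, one end of the diene, and the other end, C5, is a bare methylene. The partner is `COC(=O)C[CH:6]=[O:4]`: C6 is the aldehyde carbon, double-bonded to O4, and a methylene links C6 to the ester group. The whole step as drawn is `CS/[CH:7]=[CH:3]/[CH:8]=[CH2:5].COC(=O)C[CH:6]=[O:4]>>COC(=O)C[C@H:6]1[CH2:5][CH:8]=[CH:3][C@@H:7](SC)[O:4]1`. As drawn, from left to right, this step is a hetero-Diels-Alder reaction of a diene with a heterodienophile.

Comparing the two sides, two bonds form: C5-C6 and C7-O4. C5-C8 drops to a single bond, C3-C7 drops to a single bond, C6-O4 drops to a single bond, and C8-C3 rises to a double bond. The product ring holds six atoms, O4 among them. The path on hand is the endo one.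

From the structures alone, the forecaster reasoned that the methylthio group would push electron density onto C5 and make the diene nucleophilic there. It also expected the ester group to heighten the electrophilicity of C6. The forecaster thought that the strong carbonyl pi bond would keep the barrier above the all-carbon case, and that the thio group would lower it again. For the overall energy, the forecaster reasoned that trading two pi bonds for two sigma bonds would release energy, though less than in an all-carbon cycloaddition. It also expected the lost conjugation of the sulfur lone pair to cost a little. The forecaster assumed that electronic energies would make the ring closure look more downhill than free energies would.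

How high is the climb, then? Energies are given in electronic energy at ωB97M-V/def2-TZVP//B3LYP-D3(BJ)/def2-SVP in the gas phase and a barrier is counted from the separated molecules, unless something else is named. The calculation finds a 17.8 kcal/mol barrier at ωB97M-V/def2-TZVP//B3LYP-D3(BJ)/def2-SVP in the gas phase, in electronic energy, above the separated molecules. Concerning the height of the climb, the blind forecast of 22.0 kcal/mol for the barrier in electronic energy above the separated molecules at ωB97M-V/def2-TZVP//B3LYP-D3(BJ)/def2-SVP in the gas phase proved 4.2 kcal/mol too high.

Next, the same saddle point and the same geometries under other methods. The barrier in electronic energy above the separated molecules in the gas phase, always with the saddle point and the minima on both sides as optimised at B3LYP-D3(BJ)/def2-SVP, comes to 12.0 kcal/mol at B3LYP-D3(BJ)/def2-SVP, 16.0 kcal/mol at B3LYP-D3(BJ)/def2-TZVP, 16.4 kcal/mol at M06-2X/6-311+G(d,p), 18.9 kcal/mol at ωB97X-D/def2-TZVP and 17.8 kcal/mol at ωB97M-V/def2-TZVP. For later use, I want each shift spelled out on its own line of thought. Set against B3LYP-D3(BJ)/def2-SVP, B3LYP-D3(BJ)/def2-TZVP//B3LYP-D3(BJ)/def2-SVP raises the barrier, counted from the separated molecules, by 4.0 kcal/mol; both barriers are in electronic energy in the gas phase. Next comes the second comparison: set against B3LYP-D3(BJ)/def2-SVP, M06-2X/6-311+G(d,p)//B3LYP-D3(BJ)/def2-SVP raises the barrier, counted from the separated molecules, by 4.4 kcal/mol; both barriers are in electronic energy in the gas phase. The third one reads the same way: set against B3LYP-D3(BJ)/def2-SVP, ωB97X-D/def2-TZVP//B3LYP-D3(BJ)/def2-SVP raises the barrier, counted from the separated molecules, by 6.9 kcal/mol; both barriers are in electronic energy in the gas phase.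

Now where the step leads. The path ends with a -24.5 kcal/mol reaction energy at ωB97M-V/def2-TZVP//B3LYP-D3(BJ)/def2-SVP in the gas phase, in electronic energy, between the minima at the two ends of the path. The ring closure also shows a -20.7 kcal/mol reaction energy at B3LYP-D3(BJ)/def2-SVP in the gas phase, in electronic energy, between the minima at the two ends of the path. The step has a -29.7 kcal/mol reaction energy at ωB97M-V/def2-TZVP//B3LYP-D3(BJ)/def2-SVP in the gas phase, in electronic energy, between the separate, relaxed molecules of the two sides. The blind forecast of -25.0 kcal/mol for the reaction energy in electronic energy between the separate, relaxed molecules of the two sides at ωB97M-V/def2-TZVP//B3LYP-D3(BJ)/def2-SVP in the gas phase proved 4.7 kcal/mol too high.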